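`FC(F)(F)C[C:1](=[O:7])[CH2:5][SiH3:8]`

A: The silyl group Si8 sits on C5, and C5 is bonded to the carbonyl carbon C1, which also carries a methylene bearing the trifluoromethyl group: `FC(F)(F)C[C:1](=[O:7])[CH2:5][SiH3:8]>>FC(F)(F)C[C:1]([O:7][SiH3:8])=[CH2:5]`.

B: O7 is on C1 and Si8 is on C5. Which bonds must change?

A: Si8-O7 forms and Si8-C5 breaks. C5-C1 rises to a double bond. C1-O7 drops to a single bond. The step drawn here, read from left to right, is a 1,3-shift of a silyl group from carbon to oxygen.

B: What would one expect from the structures alone, with no number in hand?

A: The forecaster pictured O7 reaching Si8 through a small cyclic arrangement. It expected silicon to become pentacoordinate at the saddle point, bonded partly to C5 and partly to O7. The forecaster thought this forced geometry at silicon would cost energy. The forecaster reasoned that silicon would tolerate hypervalent bonding well. It expected the small hydrides on silicon to keep the climb below what a carbon analogue would need. It reasoned that the trifluoromethyl group would make O7 a slightly poorer nucleophile and would add slightly to the climb.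

B: And the energy of the whole change?

A: The forecaster judged the swap of a silicon-carbon bond for a much stronger silicon-oxygen bond to be decisive. It expected a carbonyl pi bond traded for a weaker carbon-carbon pi bond to offset part of that gain. The balance should clearly favour the product side.

B: How high is the climb in the calculation?

A: Unless something else is named, an energy here is an electronic energy at ωB97M-V/def2-TZVP on geometries from B3LYP-D3(BJ)/def2-SVP in the gas phase, and a barrier is counted from the reactant at its lowest located minimum. The calculation finds a barrier of 28.0 kcal/mol in electronic energy above the reactant at its lowest located minimum at ωB97M-V/def2-TZVP//B3LYP-D3(BJ)/def2-SVP in the gas phase for this step. As to the height, the blind forecast of 36.0 kcal/mol for the barrier in electronic energy above the reactant at its lowest located minimum at ωB97M-V/def2-TZVP//B3LYP-D3(BJ)/def2-SVP in the gas phase lies 8.0 kcal/mol over the calculated value.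

B: What do other levels say on the same structures?

A: Keeping the structures of the saddle point and of the minima on both sides as B3LYP-D3(BJ)/def2-SVP gave them, the barrier in electronic energy above the reactant at its lowest located minimum in the gas phase is 32.3 kcal/mol at B3LYP-D3(BJ)/def2-SVP, 30.9 kcal/mol at PBE0-D3(BJ)/def2-SVP, 27.5 kcal/mol at PBE0-D3(BJ)/def2-TZVP, 33.7 kcal/mol at ωB97X-D/def2-SVP and 28.0 kcal/mol at ωB97M-V/def2-TZVP.

B: How far does each one stand from the level that made the geometries?

A: Set against B3LYP-D3(BJ)/def2-SVP, PBE0-D3(BJ)/def2-SVP//B3LYP-D3(BJ)/def2-SVP lowers the barrier, counted from the reactant at its lowest located minimum, by 1.4 kcal/mol, both in electronic energy in the gas phase. Then, set against B3LYP-D3(BJ)/def2-SVP, PBE0-D3(BJ)/def2-TZVP//B3LYP-D3(BJ)/def2-SVP lowers the barrier, counted from the reactant at its lowest located minimum, by 4.8 kcal/mol, both in electronic energy in the gas phase. In the third case, set against B3LYP-D3(BJ)/def2-SVP, ωB97X-D/def2-SVP//B3LYP-D3(BJ)/def2-SVP raises the barrier, counted from the reactant at its lowest located minimum, by 1.4 kcal/mol, both in electronic energy in the gas phase.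

B: And the continuum media, last of all?

A: Going from the gas phase to a conductor-like polarizable continuum model of acetonitrile at B3LYP-D3(BJ)/def2-SVP, in electronic energy, moves the barrier, counted from the reactant at its lowest located minimum, by 0.4 kcal/mol, which counts as about the same. Next, going from the gas phase to the SMD (solvation model based on density) continuum model of acetonitrile at B3LYP-D3(BJ)/def2-SVP, in electronic energy, moves the barrier, counted from the reactant at its lowest located minimum, by 0.5 kcal/mol, which counts as about the same. Then, going from the gas phase to a conductor-like polarizable continuum model of toluene at B3LYP-D3(BJ)/def2-SVP, in electronic energy, moves the barrier, counted from the reactant at its lowest located minimum, by 0.2 kcal/mol, which counts as about the same. Finally, going from the gas phase to the SMD (solvation model based on density) continuum model of toluene at B3LYP-D3(BJ)/def2-SVP, in electronic energy, moves the barrier, counted from the reactant at its lowest located minimum, by 0.5 kcal/mol, which counts as about the same.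

B: Where does the step lead?

A: The path ends on a reaction energy in electronic energy between the minima at the two ends of the path at B3LYP-D3(BJ)/def2-SVP in the gas phase that comes to -5.7 kcal/mol. The step shows a reaction energy in electronic energy between the minima at the two ends of the path at ωB97M-V/def2-TZVP//B3LYP-D3(BJ)/def2-SVP in the gas phase that comes to -8.9 kcal/mol. The calculation adds a reaction energy in electronic energy between the separate, relaxed molecules of the two sides at ωB97M-V/def2-TZVP//B3LYP-D3(BJ)/def2-SVP in the gas phase that comes to -9.4 kcal/mol. The blind forecast of -16.0 kcal/mol for the reaction energy in electronic energy between the separate, relaxed molecules of the two sides at ωB97M-V/def2-TZVP//B3LYP-D3(BJ)/def2-SVP in the gas phase lies 6.6 kcal/mol under the calculated value.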